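`COc1ccc([N:6]=[N+:8]=[N-:1])cc1.C[C:7]1=[CH:5]C1`

The ring in which the bonds change has five atoms: N6, N8 and N1 of the azide chain, then C7 and C5 of the cyclopropene. The whole reaction, labelled: `COc1ccc([N:6]=[N+:8]=[N-:1])cc1.C[C:7]1=[CH:5]C1>>COc1ccc([N:6]2[N:8]=[N:1][C@:7]3(C)C[C@H:5]23)cc1`.

The azide is `COc1ccc([N:6]=[N+:8]=[N-:1])cc1`. Its chain runs from the benzene ring through N6 to the central N8 and on to the terminal N1. N8 carries the formal plus charge and N1 the formal minus charge. The benzene ring sits on N6, and a methoxy group sits para to N6 on that ring.

The other molecule is the methylcyclopropene `C[C:7]1=[CH:5]C1`, a three-membered carbon ring. C7 and C5 are the two ends of its double bond. C7 carries the methyl group, C5 carries one hydrogen, and the third ring atom is a methylene carbon bonded to both.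

Now the changes. N6-C5 forms and N1-C7 forms, and these two new bonds close the five-membered ring. C5-C7 drops to a single bond. N6-N8 drops to a single bond as well. N8-N1 is drawn double on both sides of the arrow.

The product is `COc1ccc([N:6]2[N:8]=[N:1][C@:7]3(C)C[C@H:5]23)cc1`, a neutral bicycle with no formal charges left. The five-membered ring holds three nitrogens in a row, and the three-membered carbon ring survives, fused to it along the edge between C5 and C7. The aryl group stays on N6, with its methoxy group still para to N6. The methyl group stays on C7, now a ring-fusion carbon with no hydrogen. C5 is the other ring-fusion carbon and keeps its hydrogen. The methylene carbon is the apex of the three-membered ring.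

52 reactions that we have computed ourselves make up a card of this reaction's class: each, as drawn, a 1,3-dipolar cycloaddition of an azide to an alkene, each with a path that joins its two ends; all of them pair an azide with a cyclopropene. The level is ωB97M-V/def2-TZVP//B3LYP-D3(BJ)/def2-SVP in the gas phase, the energies are electronic, and a barrier counts from the separated molecules. On the card the middle eight tenths of the barriers run from 13.7 kcal/mol to 15.8 kcal/mol, around a median of 14.8 kcal/mol. Tried on its own members, each left out in turn, the median of the others misses the calculated barrier by 0.9 kcal/mol on the mean; 90% of these estimates lie within two kcal/mol. Made without this reaction, the estimate is 14.7 kcal/mol. Computed for this reaction itself, the barrier is 15.7 kcal/mol. This barrier lies at the upper edge of the span in which eight of ten of the card's barriers lie. The estimate is 1.0 kcal/mol too low; this miss is about as large as the card's mean error, 0.9 kcal/mol. At the saddle point, N6-C5 measures 2.21 Å to 2.31 Å in eight of ten of the card's reactions, 2.25 Å by the card's estimate and 2.25 Å in the calculation; N1-C7 measures 2.19 Å to 2.26 Å in eight of ten of the card's reactions, 2.23 Å by the card's estimate and 2.24 Å in the calculation. The saddle point is early, judged by how far the bond changes have come.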